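At the reactant end of the path the molecule is `O=C1CC(Cl)=C(Cl)CO1`, and every bond stands as drawn. I read a result like this the way I read a ring on a whiteboard: which bonds have to go, and what is left once they have gone. With labels on the reacting atoms, the reaction is `O=[C:2]1[CH2:8][C:4](Cl)=[C:3](Cl)[CH2:6][O:5]1>>O=[C:2]=[O:5].Cl[C:4](=[CH2:8])[C:3](Cl)=[CH2:6]`.

The ring has six atoms: C2, C8, C4, C3, C6 and O5. C2 is the carbonyl carbon, bonded to the ring oxygen O5 and to the methylene carbon C8. C4 and C3 each carry a chlorine and share the ring's carbon-carbon double bond. C6 is the second methylene carbon, and it links C3 to O5.

The step drawn here, read from left to right, is a retro-hetero-Diels-Alder loss of carbon dioxide from a 3,6-dihydro-2-pyranone to a diene.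

Two ring bonds have to go: C8-C2 breaks and C6-O5 breaks. That frees C2 with both of its oxygens as carbon dioxide, so O5-C2 rises to a double bond. The four ring carbons make up the diene: C8-C4 rises to a double bond, C3-C6 rises to a double bond, and C4-C3 drops to a single bond. Each chlorine stays on its own carbon, and the hydrogens stay where they are, so C8 and C6 become the two methylene ends of the diene. The count is easy to check. The reactant as drawn has two double bonds, the carbonyl and the one between C4 and C3, and the two products have four between them. One neutral molecule gives two neutral molecules.

That leaves three things to ask. How high is the barrier? Where along the path does the transition state lie? And do C8-C2 and C6-O5 go in the same moment, or does one run ahead of the other?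

For the numbers ahead, energies are given in electronic energy at B3LYP-D3(BJ)/def2-SVP in the gas phase, unless something else is named, and a barrier is counted from the minimum at the reactant end of the path. By bond order is meant the Wiberg bond order in the IAO basis, by charge the IAO charge.

The two bonds to watch are C8-C2 on the carbonyl side and C6-O5 on the ring-oxygen side. What do they look like on the climb? At 25% of the stretch of the path in which the bonds change the electronic energy at B3LYP-D3(BJ)/def2-SVP in the gas phase is 31.3 kcal/mol above the minimum at the reactant end of the path, with C8-C2 at 1.57 Å (bond order 0.88), C6-O5 at 1.89 Å (0.67).

Now to the transition state itself. The transition state comes at 52% of the stretch of the path in which the bonds change, and judged by how far the bond changes have come, the transition state is central. This step carries a barrier in electronic energy above the minimum at the reactant end of the path at B3LYP-D3(BJ)/def2-SVP in the gas phase that comes to 42.2 kcal/mol. Right beside it stands a barrier in electronic energy above the minimum at the reactant end of the path at ωB97M-V/def2-TZVP//B3LYP-D3(BJ)/def2-SVP in the gas phase that comes to 47.9 kcal/mol.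

Next comes the question of sequence for the two breaking bonds. The path runs in one stage. As for the two bonds, along the path C6-O5 changes before C8-C2. At the transition state, C8-C2 is less advanced than C6-O5. Taken bond by bond, C6-O5 is half changed at 41% of the stretch of the path in which the bonds change, and C8-C2 is half changed at 61% of that stretch.

The same two bonds are worth one more look on the other side of the transition state. There, at 99% of the stretch of the path in which the bonds change the electronic energy at B3LYP-D3(BJ)/def2-SVP in the gas phase is 19.8 kcal/mol above the minimum at the reactant end of the path, with C8-C2 at 2.35 Å (bond order 0.08), C6-O5 at 2.49 Å (0.02).

At 99% of that stretch the path is not yet at its end: the energy there lies 19.6 kcal/mol above the minimum at the product end of the path. The step as a whole has a 0.2 kcal/mol reaction energy in electronic energy between the minima at the two ends of the path at B3LYP-D3(BJ)/def2-SVP in the gas phase.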